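Start with the groups on the reacting atoms, read straight off the drawing: `C[N+:7]([C-:4](c1cccc(C(F)(F)F)c1)[CH:1]=[CH2:6])=[CH2:5]>>C[N:7]1[C:4](c2cccc(C(F)(F)F)c2)=[CH:1][CH2:6][CH2:5]1`. The step drawn here, read from left to right, is a 1,5-electrocyclisation of a C-vinyl azomethine ylide. Left side: `[CH2:6]=[CH:1][C-:4](c1cccc(C(F)(F)F)c1)[N+:7](=[CH2:5])C` carries a formal plus on N7 and a formal minus on C4, and these two atoms are bonded to each other. N7 has a methyl group and a double bond to C5, a methylene end with two hydrogens. C4 has two carbon substituents besides N7: a phenyl ring with a trifluoromethyl group in the meta position, and a vinyl group made of C1 and C6. C1 bears one hydrogen, and C6, the vinyl terminus, bears two. C5 and C6 are the two ends of the open chain C5, N7, C4, C1, C6, and they are the atoms joined in this step. Right side: `C[N:7]1[CH2:5][CH2:6][CH:1]=[C:4]1c1cccc(C(F)(F)F)c1` is a neutral molecule with no formal charges, a five-membered ring holding one nitrogen and one carbon-carbon double bond. C5-C6 is the new bond, and it closes the ring. No bond breaks as drawn; the rest of the change is in bond order. N7-C5 drops to a single bond. C1-C6 drops to a single bond. C4-C1 rises to a double bond. The product is a cyclic enamine: C4, bonded to N7 and bearing the phenyl ring, is one end of that double bond. The geometries come from B3LYP-D3(BJ)/def2-SVP and stay the same at both levels; by reaction energy is meant the difference between the reactant and the product, each at its lowest located minimum; all energies are electronic energies in the gas phase. At M06-2X/def2-TZVP this step's reaction energy is -41.8 kcal/mol; at ωB97M-V/def2-TZVP it is -46.1 kcal/mol, a shift of -4.3 kcal/mol. Over 124 counted steps of this class, the median shift is -3.5 kcal/mol and eight of ten fall between -4.4 kcal/mol and -2.1 kcal/mol; this step, one of those counted, lies inside that span. For a further step of this class, take 3.5 kcal/mol off its reaction energy at M06-2X/def2-TZVP to estimate the one at ωB97M-V/def2-TZVP, allowing 1.4 kcal/mol, that span's farthest reach from its median; that margin is on the change of level alone. For this step the rule yields -41.8 kcal/mol less 3.5 kcal/mol, that is -45.3 kcal/mol, against -46.1 kcal/mol at ωB97M-V/def2-TZVP; the difference, 0.8 kcal/mol, is inside the margin.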